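A: Take `c1ccccc1COC(NC(C)(C)c1[c:6]c(c(O)c(C(NCc2ccccc2Cl)=O)c1)OC[CH:9]=[CH2:2])=O>>C(c1c(Cl)cccc1)NC(=O)c1c(O)c2OC[C@H:9]([CH2:2])[c:6]2c(c1)C(C)(NC(=O)OCc1ccccc1)C`. C6 is the ring carbon that carries the radical. One of its neighbours bears the ether oxygen of the allyl group. The other bears a quaternary carbon with two methyl groups and the carbamate nitrogen. Further round the benzene ring stand a hydroxyl group and an amide.

B: And the alkene?

A: C9 is its inner carbon, joined through a methylene group to that ether oxygen. C2 is the terminal methylene carbon. The new bond is C9-C6, and no bond breaks as drawn. C2-C9 becomes single, and in the product C2 carries the radical.

B: What do you call that?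

A: The step is a closure of a five-membered ring by an aryl radical at an allyl group.

B: Both neighbours of C6 carry substituents. What stays open, then?

A: How close C9 and C6 come at the transition state, what happens to the alkene bond there, and how high the barrier is.

B: Begin with the alkene in the reactant.

A: The optimised structure has C2-C9 measuring 1.32 Å at the path's start.

B: And at the transition state?

A: The calculation returns C9-C6 at 2.26 Å in the transition state, alongside C2-C9 measuring 1.35 Å in the transition state.

B: What do the same two bonds look like in the product?

A: There we find a C9-C6 distance of 1.52 Å at the path's product end, alongside C2-C9 measuring 1.49 Å at the product end of the path.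

B: Now the energy. How high is the climb?

A: The scale is gas-phase electronic energy, from the reactant-side minimum. The source of both geometries and energies is OrbMol v2, a neural network potential. The ring closure has a barrier of 4.1 kcal/mol. The barrier rests on one starting conformer.

B: Where does the step finish?

A: It comes out with a -30.0 kcal/mol reaction energy, between the path's two minima. The potential was fitted to ωB97M-V with def2-TZVPD.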